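Which bonds have to be made and broken between the named atoms of `CC[C:2](CC)([CH2:6]C(C)=O)[Se@@:4](C)=[O:1]>>CC[C:2](CC)=[CH:6]C(C)=O.C[Se:4][OH:1]`, and what stands on each side of the step?

The step drawn here, read from left to right, is a selenoxide syn elimination.

H6-O1 forms, the one new bond between atoms that stand apart on the left. Two bonds are lost: H6-C6 breaks, and C2-Se4 breaks. C6-C2 rises to a double bond.

The left side is one molecule, `CC[C:2](CC)([CH2:6]C(C)=O)[Se@@:4](C)=[O:1]`. In it O1 is drawn as an oxygen doubly bonded to Se4. A methyl group also sits on Se4, which is drawn as a stereocentre. C2 carries two ethyl groups. C6 is the methylene carbon bonded to C2, H6 is one of its two hydrogens, and an acetyl group sits on it as well.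

The right side is two molecules. The ketone `CC[C:2](=[CH:6]C(C)=O)CC` holds the new double bond directly beside its carbonyl group, and C6 has one hydrogen. The other molecule, `C[Se:4][OH:1]`, has a single bond from Se4 to O1, the methyl group on Se4, and the former H6 on O1.

In this class one molecule becomes two; each reaction energy is the difference between the separate, relaxed molecules of the two sides: what the product side has, less what the reactant side has; everything here is at B3LYP-D3(BJ)/def2-SVP in the gas phase, the geometries and harmonic frequencies too. The correction of this step is -1.7 kcal/mol: its reaction energy is -2.1 kcal/mol in electronic energy and -3.8 kcal/mol with zero-point energy. The correction is a change in zero-point energy, the energy that every vibration keeps even at absolute zero: one molecule ends as two, so some vibrations have turned into free motion, and the product side holds less zero-point energy. Leaving the class aside and counting all 8,144 computed steps in which one molecule becomes two, none larger than 24 non-hydrogen atoms, the median correction is -3.8 kcal/mol, four in five from -5.0 kcal/mol to -2.4 kcal/mol; where no class is known, take 3.8 kcal/mol off the electronic reaction energy and keep a margin of 1.4 kcal/mol. Within the class, over 106 counted steps, the correction has its median at -2.3 kcal/mol; -2.7 kcal/mol to -1.9 kcal/mol holds four of five; this step lies over that range. With the class known, take 2.3 kcal/mol off a further step's electronic reaction energy to get the one with zero-point energy, with a margin of 0.4 kcal/mol (how far that range reaches from its median); neither margin says how accurate a reaction energy is at this level: each measures the spread of the correction. For this step the coarser estimate is -5.9 kcal/mol, the computed value -3.8 kcal/mol: 2.1 kcal/mol away, outside the coarser rule's margin of 1.4 kcal/mol. The class's rule on this step: -2.1 kcal/mol less 2.3 kcal/mol gives -4.4 kcal/mol, 0.6 kcal/mol from the computed -3.8 kcal/mol, outside the class's margin of 0.4 kcal/mol; of the two the class's rule lands nearer.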